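Let us look at what hangs on the reacting atoms in `CC(=O)[C:2](C)=[N+:9]=[N-:5].C[C:3]#[C:6]c1ccco1>>CC(=O)[C@:2]1(C)[N:9]=[N:5][C:3](C)=[C:6]1c1ccco1`. C2 carries a methyl group and an acetyl group, and it is joined to N9, which is joined to the terminal N5. In the other molecule C3 and C6 share the triple bond; C3 carries a methyl group and C6 carries a furan ring. The step drawn here, read from left to right, is a 1,3-dipolar cycloaddition of a diazo compound to an alkyne. Two bonds form, C2-C6 and N5-C3, and the drawn product has a ring of five atoms. That ring holds a double bond between C3 and C6 and a double bond between N9 and N5. At the saddle point we follow, the acetyl carbonyl group is s-trans to the reacting C2-N9 double bond.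

Before any number, we ask what one would expect from these structures alone. The forecaster reasoned that both partners are internal and fully substituted. It expected some cost at the saddle point for building a quaternary C2 next to the carbon with the furan ring. The forecaster thought that this cost would push the barrier up. For the overall energy, the forecaster reasoned that the diazo group is a high-energy unit. It expected two new sigma bonds in place of two pi bonds to release energy. The forecaster thought that lost conjugation between the acetyl and diazo groups would eat some of that gain. It expected conjugation of the new alkene with the furan and the azo unit to give some back.

Now we need a convention: what follows is electronic energy at ωB97M-V/def2-TZVP on geometries from B3LYP-D3(BJ)/def2-SVP in the gas phase, with each barrier counted from the separated molecules, wherever nothing else is named. The calculation gives a 17.9 kcal/mol barrier at ωB97M-V/def2-TZVP//B3LYP-D3(BJ)/def2-SVP in the gas phase, in electronic energy, above the separated molecules. On the height of this saddle, the blind forecast of 19.5 kcal/mol for the barrier in electronic energy above the separated molecules at ωB97M-V/def2-TZVP//B3LYP-D3(BJ)/def2-SVP in the gas phase lies 1.6 kcal/mol over the calculated value and counts as a hit.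

From where do we count this climb? A second starting point gives a 25.3 kcal/mol barrier at ωB97M-V/def2-TZVP//B3LYP-D3(BJ)/def2-SVP in the gas phase, in electronic energy, above the complex of the two partners. Let us now take the gap between the two zeros at the level of the geometries themselves.

Counted from the complex of the two partners the barrier in electronic energy at B3LYP-D3(BJ)/def2-SVP in the gas phase is 9.7 kcal/mol higher than counted from the separated molecules. Keep basis-set superposition in mind: with a double-zeta basis, partners that sit close use each other's basis functions, so the complex and the saddle point both come out a few kcal/mol too low relative to the separated molecules.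

Next we keep the structures fixed and change only the method. With the saddle point and the minima on both sides kept as optimised at B3LYP-D3(BJ)/def2-SVP, the barrier in electronic energy above the separated molecules in the gas phase comes to 14.5 kcal/mol at B3LYP-D3(BJ)/def2-SVP, 18.0 kcal/mol at B3LYP-D3(BJ)/def2-TZVP, 21.4 kcal/mol at ωB97X-D/def2-TZVP and 17.9 kcal/mol at ωB97M-V/def2-TZVP. Taken one at a time, from B3LYP-D3(BJ)/def2-SVP to B3LYP-D3(BJ)/def2-TZVP//B3LYP-D3(BJ)/def2-SVP the barrier, counted from the separated molecules, rises by 3.5 kcal/mol; both barriers are in electronic energy in the gas phase. From B3LYP-D3(BJ)/def2-SVP to ωB97X-D/def2-TZVP//B3LYP-D3(BJ)/def2-SVP the barrier, counted from the separated molecules, rises by 6.9 kcal/mol; both barriers are in electronic energy in the gas phase.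

Last, we surround the molecules with a continuum. Going from the gas phase to a conductor-like polarizable continuum model of toluene at B3LYP-D3(BJ)/def2-SVP, in electronic energy, raises the barrier, counted from the separated molecules, by 1.4 kcal/mol, and going from the gas phase to the SMD (solvation model based on density) continuum model of toluene at B3LYP-D3(BJ)/def2-SVP, in electronic energy, raises the barrier, counted from the separated molecules, by 2.0 kcal/mol. Acetonitrile comes next: going from the gas phase to a conductor-like polarizable continuum model of acetonitrile at B3LYP-D3(BJ)/def2-SVP, in electronic energy, raises the barrier, counted from the separated molecules, by 2.6 kcal/mol, and going from the gas phase to the SMD (solvation model based on density) continuum model of acetonitrile at B3LYP-D3(BJ)/def2-SVP, in electronic energy, raises the barrier, counted from the separated molecules, by 2.8 kcal/mol.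

That leaves the question of where the step leads. The step shows a reaction energy of -39.0 kcal/mol at B3LYP-D3(BJ)/def2-SVP in the gas phase, in electronic energy, between the minima at the two ends of the path. It also shows a reaction energy of -44.4 kcal/mol at ωB97M-V/def2-TZVP//B3LYP-D3(BJ)/def2-SVP in the gas phase, in electronic energy, between the minima at the two ends of the path. We finally have a reaction energy of -52.9 kcal/mol at ωB97M-V/def2-TZVP//B3LYP-D3(BJ)/def2-SVP in the gas phase, in electronic energy, between the separate, relaxed molecules of the two sides. The blind forecast of -38.0 kcal/mol for the reaction energy in electronic energy between the separate, relaxed molecules of the two sides at ωB97M-V/def2-TZVP//B3LYP-D3(BJ)/def2-SVP in the gas phase lies 14.9 kcal/mol over the calculated value.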